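`C/[C:1]([CH-:7][N+:3]#[C:4]C1CC1)=[N:9]\c1ccccc1`

What does it cost to bring N9 onto C4 and close this ring? The step as drawn is `C/[C:1]([CH-:7][N+:3]#[C:4]C1CC1)=[N:9]\c1ccccc1>>C[c:1]1[cH:7][n:3][c:4](C2CC2)[n:9]1-c1ccccc1`. As drawn, from left to right, this step is a ring closure of a C-imidoyl nitrile ylide to an imidazole.

Start with the drawing. The open chain runs N9, C1, C7, N3, C4. A double bond joins N9 to C1, C7 carries a formal negative charge, N3 carries a formal positive charge, and a triple bond joins N3 to C4. Which groups sit on the reacting atoms? C1 bears a methyl group, N9 a phenyl group and C4 a cyclopropyl group. One new bond is drawn: C4-N9 forms, and a five-membered ring closes through C1, C7, N3, C4 and N9. With the ring drawn in alternating bonds, C7-C1 rises to a double bond, C1-N9 drops to a single bond and C4-N3 drops to a double bond.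

That leaves open questions. How wide is the gap between the two ring-closing atoms at the saddle point? Does the new bond run ahead of the changes along the chain, or trail them? Does charge move between its two ends?

The optimised transition state has C4-N9 measuring 2.61 Å at the transition state, against C4-N9 measuring 1.39 Å at the product end of the path. To judge how far the bonds have come, note that bond orders are Wiberg bond orders in the IAO basis and charges are IAO charges, at B3LYP-D3(BJ)/def2-SVP. The same structure has C4-N9 with a bond order of 0.16 at the transition state, and C4-N9 stands at 8% of its change in bond order. Along the chain, the calculation has C7-C1 with a bond order of 1.19, C4-N3 with a bond order of 2.08 and C1-N9 with a bond order of 1.63. This is an early transition state.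

Now the charges on the two atoms of the new bond. The starting structure has N9 with a charge of -0.33 e at the reactant end of the path and C4 with a charge of 0.05 e. The saddle point has N9 with a charge of -0.33 e at the transition state and C4 with a charge of 0.10 e.

How high is the climb to this point? For the energies, unless the sentence names something else, read every energy as electronic energy at ωB97M-V/def2-TZVP on geometries from B3LYP-D3(BJ)/def2-SVP in the gas phase and every barrier as measured from the minimum at the reactant end of the path. With the saddle point and the minima on both sides kept as optimised at B3LYP-D3(BJ)/def2-SVP, the barrier in electronic energy above the minimum at the reactant end of the path in the gas phase comes to 1.6 kcal/mol at B3LYP-D3(BJ)/def2-SVP, 2.5 kcal/mol at B3LYP/6-31G(d), 2.3 kcal/mol at M06-2X/def2-TZVP, 1.5 kcal/mol at PBE0-D3(BJ)/def2-TZVP and 1.1 kcal/mol at ωB97M-V/def2-TZVP.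

Does surrounding the molecule with acetonitrile change the answer? Going from the gas phase to the SMD (solvation model based on density) continuum model of acetonitrile at B3LYP-D3(BJ)/def2-SVP, in electronic energy, moves the barrier, counted from the minimum at the reactant end of the path, by 0.3 kcal/mol: the two values count as about the same.

Where does the step end? The finished ring comes with a reaction energy of -62.8 kcal/mol between the minima at the two ends of the path, in electronic energy at ωB97M-V/def2-TZVP//B3LYP-D3(BJ)/def2-SVP in the gas phase.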